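What sits on the atoms that react? In `c1ccc([C:9]#[N+:1][S-:8])cc1.COC(=O)CC[C:5]#[CH:3]>>COC(=O)CC[c:5]1[c:9](-c2ccccc2)[n:1][s:8][cH:3]1` the phenyl ring stands on C9, N1 lies between C9 and S8, and S8 carries no other group. On the alkyne, C3 carries hydrogen and C5 carries a chain of two methylene groups that ends in a methyl ester. `c1ccc([C:9]#[N+:1][S-:8])cc1.CCOC(=O)C[C:5]#[CH:3]>>CCOC(=O)C[c:5]1[c:9](-c2ccccc2)[n:1][s:8][cH:3]1` is the same reaction with a different chain on C5: one methylene group, then an ethyl ester. C9-C5 and S8-C3 form in both reactions. The drawn product of each has a five-membered ring.

Where does the change sit? No reacting atom carries it. The methylene group on C5 is common to both members, and what differs is the group it bears: (methoxycarbonyl)methyl in one member, ethoxycarbonyl in the other. The change starts one atom away from C5. It moves the ester one carbon along the chain and puts ethyl in the place of methyl at the end of the ester.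

What should that do to the barrier? The forecaster reasoned that neither ester was conjugated with the triple bond. It reasoned that the ester could act only through a weak inductive pull along saturated carbons. That pull was expected to fade steeply with each methylene group. The forecaster pictured the nitrile sulfide as an electron-rich dipole, and it reasoned that a slightly electron-poor alkyne should be reached a little more easily. The ester one carbon nearer to C5 in the ethoxycarbonyl member should then ease the approach by a small amount. The forecaster thought the swap of methyl for ethyl irrelevant at the transition state. It expected the two barriers to be nearly coincident, with the ethoxycarbonyl member very slightly lower.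

Here the level is ωB97M-V/def2-TZVP//B3LYP-D3(BJ)/def2-SVP in the gas phase, energies are told in electronic energy and a barrier is measured from the separated molecules, save where something else is named. The blind forecast that the two barriers would come out about the same does not hold: the barrier in electronic energy above the separated molecules at ωB97M-V/def2-TZVP//B3LYP-D3(BJ)/def2-SVP in the gas phase for the (methoxycarbonyl)methyl member, 11.5 kcal/mol, is higher than that for the ethoxycarbonyl member, 10.1 kcal/mol. On the size of the difference, the blind forecast of 0.5 kcal/mol for the gap between the two barriers in electronic energy above the separated molecules at ωB97M-V/def2-TZVP//B3LYP-D3(BJ)/def2-SVP in the gas phase came out 0.9 kcal/mol too small. Side by side in the calculation, the barrier in electronic energy above the separated molecules at ωB97M-V/def2-TZVP//B3LYP-D3(BJ)/def2-SVP in the gas phase of the ethoxycarbonyl member lies 1.4 kcal/mol below that of the (methoxycarbonyl)methyl member.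

Where do the two transition states stand on the path? Bond orders are Wiberg bond orders in the IAO basis, at B3LYP-D3(BJ)/def2-SVP. The transition state is early in both members.

The bond to ask about next is C9-C5, at the carbon that carries the chain, and then S8-C3, at the carbon that carries hydrogen. The two members are about the same in the C9-C5 distance, the S8-C3 distance, the share of its change in bond order that C9-C5 has made and the share of its change in bond order that S8-C3 has made, all at the transition state. Within each member, the two new bonds can be set against each other. S8-C3 and C9-C5 are about equally far along at the transition state of the (methoxycarbonyl)methyl member, and S8-C3 and C9-C5 are about equally far along at the transition state of the ethoxycarbonyl member.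

Where does the step end? Both paths finish at the ring drawn for each product. The reaction energy in electronic energy between the separate, relaxed molecules of the two sides at ωB97M-V/def2-TZVP//B3LYP-D3(BJ)/def2-SVP in the gas phase for the ethoxycarbonyl member, -87.8 kcal/mol, is lower than that for the (methoxycarbonyl)methyl member, -84.6 kcal/mol.

How far does the effect hang on the level? The barrier in electronic energy above the separated molecules at B3LYP-D3(BJ)/def2-SVP in the gas phase for the ethoxycarbonyl member, 6.0 kcal/mol, is lower than that for the (methoxycarbonyl)methyl member, 7.3 kcal/mol.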